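Both sides of this step carry the same atoms and the same bonds, and one drawing serves for start and end: `[C:7]([N:4]1[CH2:5][CH2:2][O:8][C@H:1]([C:9](Nc2ccc(Cl)cc2)=O)[CH2:3]1)(c1cc(-c2ccco2)ccc1)=[O:6]`

We chalk the moving ring in first: C1-C3-N4-C5-C2-O8, with O8 as the ether oxygen and N4 as the amide nitrogen. From N4 hangs the carbonyl C7-O6, which leads to a benzene ring bearing a furan ring. From C1 hangs the carbonyl carbon C9, whose amide nitrogen carries a chlorophenyl ring. Those groups ride along while the ring atoms do the moving. The motion is a morpholine ring passing out of its chair. C9 on C1 is axial in the starting chair, and whether this chair is the lower of the two was not computed. OrbMol v2 (a neural network potential) provided structures and energies.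

The forecaster began with O8 and N4, judging that both made the ring softer than a cyclohexane ring, as torsions about carbon-oxygen bonds cost less and O8 left fewer eclipsing hydrogens, which the forecaster mistakenly put down to the oxygen's shorter bonds rather than to its lack of hydrogens. N4 looked nearly flat, its lone pair delocalised into the carbonyl C7-O6, and so it seemed already partway to a flattened, half-chair-like transition state, where distortion around it would cost little. The real eclipsing penalty, the forecaster reasoned, would fall mainly on C2-C5 or on C1-C3. The axial carboxamide at C9 was thought to raise the starting minimum a little through contacts across the ring and against the amide plane at N4, which would shorten the climb. A weak contact from its amide hydrogen to O8 seemed likely to survive the twist and add little, and the aroyl and chlorophenyl groups were set aside as remote spectators, apart from a small cost if N4 pyramidalised. The forecaster settled on a barrier clearly below that of cyclohexane.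

Now we turn to the calculation and follow the ring atoms from point to point. A chair lies at the start and a twist-boat at the end. How deep does the ring pucker along the way? In the chair the ring's puckering amplitude is 0.54 Å, at the transition state 0.56 Å, in the twist-boat 0.76 Å. What happens at N4, the atom the forecaster leaned on? The angle sum at N4 is about 350° in the chair, 348° in the transition structure and about 355° in the twist-boat. And what of the bond N4-C7 itself? The departure from flat about N4-C7 is about 35° in the transition state. Now we put energies on the board. The measure is gas-phase electronic energy, from the first minimum. We write down a barrier of 3.3 kcal/mol for this climb. The path started from one initial conformer. On the barrier the forecaster said 8.5 kcal/mol, which is 5.2 kcal/mol too high. The potential mimics ωB97M-V with def2-TZVPD. The end minus the start comes to -0.4 kcal/mol, and the two count as level. The step ends short of the other chair, which was left out.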